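The step as drawn is `O=[C:1](C[C:2](O)=[O:4])[CH2:8][NH2:6]>>O=[C:1]1C[C:2]1(O)[OH:4].[NH:6]=[CH2:8]`. Sorted by what happens to the bonds, this step stands with steps that start from one molecule, from a public data set, recomputed at one level, in which likewise a carbon-carbon bond forms, a hydrogen-oxygen bond forms, a carbon-carbon bond breaks, a hydrogen-nitrogen bond breaks, a carbon-nitrogen single bond becomes a double bond and a carbon-oxygen double bond becomes a single bond. For the class it counts which bonds change and which of them share an atom, nothing else in the molecule; no member has more than 10 non-hydrogen atoms. Two bonds have to be made, C2-C1 and O4-H6, and two have to be broken, C8-C1 and N6-H6; C8-N6 rises to a double bond and C2-O4 drops to a single bond. The reactant is one open-chain molecule with three functional groups. An amino group, whose nitrogen N6 bears H6 and a second hydrogen, is bonded to the methylene carbon C8. C8 is bonded to the ketone carbon C1. A further methylene group links C1 to C2, the carbon of the carboxylic acid group, where O4 is the doubly bonded oxygen and a hydroxyl group stands beside it. At the saddle point C1, C2, O4, H6, N6 and C8 form a ring of six reacting atoms. One molecule gives two. The new three-membered ring holds C1, C2 and the methylene carbon between them: a cyclopropanone with its ketone at C1 and two hydroxyl groups on C2, one of them O4 with the former H6. The other product is methanimine, with C8 as its methylene end and N6 bearing one hydrogen. The two barriers told here count from the minimum at the reactant end of the path; in this class one molecule passes through the saddle point; all at B3LYP-D3(BJ)/def2-SVP in the gas phase, the geometries and harmonic frequencies too. At absolute zero the vibrations still hold energy, the zero-point energy; its change up to the saddle point corrects the electronic barrier. This step has an electronic barrier of 92.3 kcal/mol; with zero-point energy it stands at 88.1 kcal/mol: a correction of -4.2 kcal/mol. -3.3 kcal/mol is the median correction over 53 of the class's steps, and -4.6 kcal/mol to -1.9 kcal/mol holds four in five of them; the step told here lies inside that range. To estimate a further step of this class, take 3.3 kcal/mol off its electronic barrier and expect to be within 1.4 kcal/mol, as for at least four in five counted steps. What the median correction gives here, 89.0 kcal/mol, misses the computed 88.1 kcal/mol by 0.9 kcal/mol: inside the margin.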